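`COC(=O)[C:1](C#N)=[N+:5]=[N-:4].CC(=O)[C:9]#[CH:8]`

Bonds to make: C1-C8 and N4-C9, both absent on the left of `COC(=O)[C:1](C#N)=[N+:5]=[N-:4].CC(=O)[C:9]#[CH:8]>>COC(=O)[C@:1]1(C#N)[N:5]=[N:4][C:9](C(C)=O)=[CH:8]1`.

As drawn, from left to right, this step is a 1,3-dipolar cycloaddition of a diazo compound to an alkyne.

The left side has two molecules. The diazo compound is a methyl ester whose C1 also carries a cyano group; C1 is double-bonded to N5, with a formal plus charge on N5 and a formal minus charge on the end nitrogen, N4. The alkyne is a terminal one: C8 carries a hydrogen and C9 carries an acetyl group. The right side has one molecule, with a ring of five atoms running C1, N5, N4, C9, C8 and closing back on C1. C1-C8 is a new bond between the diazo carbon and the hydrogen-bearing alkyne carbon, and N4-C9 is a new bond between the end nitrogen and the acetyl-bearing carbon. No drawn bond is lost outright: C1-N5 drops to a single bond, and C8-C9 drops to a double bond. The formal charges on N5 and N4 are gone, and the product is drawn with no formal charge on any atom. C1, with four different groups on it, is drawn as a stereocentre of one configuration.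

Both reaction energies are differences between the separate, relaxed molecules of the two sides, product side less reactant side; the class is one in which two molecules become one; energies, geometries and harmonic frequencies alike come from B3LYP-D3(BJ)/def2-SVP, gas phase. The electronic reaction energy of this step, -41.6 kcal/mol, becomes -37.9 kcal/mol with zero-point energy: the correction amounts to +3.7 kcal/mol. Every vibration keeps some energy even at absolute zero, its zero-point energy; two molecules end as one, so free motion has turned into further vibrations, and the product side holds more zero-point energy. Across all classes, over 22,029 computed steps in which two molecules become one (none larger than 28 non-hydrogen atoms), the median correction is +4.5 kcal/mol, four in five from +3.4 kcal/mol to +5.6 kcal/mol; without a class to go by, the estimate is the electronic reaction energy plus 4.5 kcal/mol, give or take 1.1 kcal/mol. That count is mostly of cycloadditions, though, and a whole class of any kind can lie outside its margin. The 479 steps counted for this class have their median correction at +4.5 kcal/mol, and four in five of the corrections lie between +3.7 kcal/mol and +5.4 kcal/mol; this step's own correction lies at the lower end of that range. With the class known, add 4.5 kcal/mol to a further step's electronic reaction energy to get the one with zero-point energy, with a margin of 0.9 kcal/mol (how far that range reaches from its median); the two margins come from how far the corrections scatter; the error of the level itself is in neither. On this step the coarser rule gives -37.1 kcal/mol against -37.9 kcal/mol computed: 0.8 kcal/mol apart, inside the coarser rule's margin of 1.1 kcal/mol. The class's rule on this step: -41.6 kcal/mol plus 4.5 kcal/mol gives -37.1 kcal/mol, 0.8 kcal/mol from the computed -37.9 kcal/mol, inside the class's margin of 0.9 kcal/mol; on this step neither rule is the closer.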